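I start with the groups on the reacting atoms in `C[C:7](=[O:3])[C@@H:6](c1ccco1)[SiH3:9]>>C/[C:7]([O:3][SiH3:9])=[CH:6]\c1ccco1`. C6 carries a furan ring, one hydrogen and the silyl group around Si9. C7 sits next to it and carries a methyl group and the carbonyl oxygen O3. That is all I need from the left side.

Now the right side. Si9 sits on O3, and C6 keeps the furan ring and its hydrogen. So Si9-C6 breaks and Si9-O3 forms. C6-C7 rises to a double bond. C7-O3 drops to a single bond.

As drawn, from left to right, this step is a 1,3-shift of a silyl group from carbon to oxygen.

What would one expect from these structures alone? The forecaster pictured a cyclic arrangement with silicon bound to C6 and O3 at once. It reasoned that silicon would reach for the oxygen lone pair at the start. The forecaster expected the new silicon-oxygen bond to run ahead of the silicon-carbon bond. It thought the swap for a stronger bond should pull the transition state toward the start. It reasoned that the bond breaking should push the transition state back, and it judged the transition state central. The forecaster expected one smooth stage with no intermediate. It reasoned that the furan ring should take up negative charge at C6 and lower the barrier. It argued that partly breaking the silicon-carbon bond should keep the barrier up.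

Now I walk the path. What follows is electronic energy at B3LYP-D3(BJ)/def2-SVP in the gas phase wherever nothing else is named, with each barrier counted from the minimum at the reactant end of the path. The bond orders are of Wiberg's kind, in the IAO basis.

Si9 is the atom I watch, held between O3 and C6. At 50% of the stretch of the path in which the bonds change the electronic energy at B3LYP-D3(BJ)/def2-SVP in the gas phase is 25.7 kcal/mol above the minimum at the reactant end of the path, with Si9-O3 at 1.98 Å (bond order 0.38), Si9-C6 at 2.21 Å (0.48).

Where does the transition state lie? The transition state comes at 55% of the stretch of the path in which the bonds change.

How high is that saddle point? The calculation gives a barrier of 23.9 kcal/mol in electronic energy above the minimum at the reactant end of the path at ωB97M-V/def2-TZVP//B3LYP-D3(BJ)/def2-SVP in the gas phase. The path's own figure is a barrier of 26.2 kcal/mol in electronic energy above the minimum at the reactant end of the path at B3LYP-D3(BJ)/def2-SVP in the gas phase. The blind forecast of 28.0 kcal/mol for the barrier in electronic energy above the minimum at the reactant end of the path at B3LYP-D3(BJ)/def2-SVP in the gas phase lies 1.8 kcal/mol over the calculated value and counts as a hit.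

I turn to the two bonds at the saddle point. Si9-C6 and Si9-O3 are about equally far along at the transition state. The blind forecast that the transition state would be central holds: the two forming and breaking bonds have made 54% of their change in bond order at the transition state, on average: by that measure (under 40% early, over 60% late) it is central; where it lies on the way, in per cent of the stretch, is another measure.

Do Si9-O3 and Si9-C6 change together or one after the other? Si9-O3 reaches half of its change at 53% of the stretch of the path in which the bonds change, and Si9-C6 reaches half of its change at 53% of that stretch. The blind forecast that Si9-O3 would change before Si9-C6 along the path stays open: the calculation does not settle it.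

How many stages does the path have? The forecast that the path would run in one stage holds: the path has a single stage.

Now I check Si9-O3 and Si9-C6 once more. At 100% of the stretch of the path in which the bonds change the electronic energy at B3LYP-D3(BJ)/def2-SVP in the gas phase is 4.9 kcal/mol above the minimum at the reactant end of the path, with Si9-O3 at 1.72 Å (bond order 0.74), Si9-C6 at 2.70 Å (0.04).

At 100% of that stretch the path is not yet at its end: the energy there lies 15.2 kcal/mol above the minimum at the product end of the path. The step has a reaction energy in electronic energy between the minima at the two ends of the path at B3LYP-D3(BJ)/def2-SVP in the gas phase that comes to -10.3 kcal/mol.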